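Student: How high is the barrier of this step, and how far does that number differ from one level of theory to another?

Tutor: Start with the ring of the reacting atoms, and read it off the step as drawn: `CCC[N-:1]/[N+:5](C)=[N:9]/C.C[CH:8]=[CH2:7]>>CCC[N:1]1[N:5](C)[N:9](C)[CH2:7][C@@H:8]1C`. At the saddle point that ring holds five atoms: N1, N5 and N9 of `CCC[N-:1]/[N+:5](C)=[N:9]/C`, and C7 and C8 of `[CH2:7]=[CH:8]C`. As drawn, from left to right, this step is a 1,3-dipolar cycloaddition of an azimine to an alkene. Now walk around the ring. N1 carries the formal negative charge and N5 the formal positive charge. N5 is joined to N1 by a single bond and to N9 by a double bond. C8 bears the methyl group, and C7 is the methylene end of the double bond. Two new bonds close the ring of the product: N9-C7 forms at one end, and N1-C8 forms at the other. As drawn, N9-N5 drops to a single bond, and C7-C8 drops to a single bond. This saddle point has the endo shape, with methyl as the reference group on the alkene.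

The saddle point and the minima on both sides were optimised at B3LYP-D3(BJ)/def2-SVP, and each other level is a single point on those geometries. Three questions stand open. How high is the barrier at the geometry's own level? What does the reaction energy come to there? And how far from these numbers do the other levels land?

Unless something else is named, barriers are counted from the separated molecules and given in electronic energy, in the gas phase, at B3LYP-D3(BJ)/def2-SVP. The step has a barrier of 15.4 kcal/mol in electronic energy above the separated molecules at B3LYP-D3(BJ)/def2-SVP in the gas phase. Across the step, the calculation arrives at a -33.1 kcal/mol reaction energy in electronic energy between the separate, relaxed molecules of the two sides at B3LYP-D3(BJ)/def2-SVP in the gas phase.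

Take the single points in order of their names, and begin by leaving the dispersion term out. The step then carries a barrier of 24.9 kcal/mol in electronic energy above the separated molecules at B3LYP/def2-SVP//B3LYP-D3(BJ)/def2-SVP in the gas phase. Across the step stands a -24.7 kcal/mol reaction energy in electronic energy between the separate, relaxed molecules of the two sides at B3LYP/def2-SVP//B3LYP-D3(BJ)/def2-SVP in the gas phase. At B3LYP-D3(BJ)/def2-SVP, in electronic energy, the D3(BJ) dispersion term lowers the barrier, counted from the separated molecules, by 9.5 kcal/mol.

Now put the dispersion term back and turn to a second basis set. Here the step carries a barrier of 14.5 kcal/mol in electronic energy above the separated molecules at B3LYP-D3(BJ)/6-31G(d)//B3LYP-D3(BJ)/def2-SVP in the gas phase. Across the step stands a -33.2 kcal/mol reaction energy in electronic energy between the separate, relaxed molecules of the two sides at B3LYP-D3(BJ)/6-31G(d)//B3LYP-D3(BJ)/def2-SVP in the gas phase. From B3LYP-D3(BJ)/def2-SVP to B3LYP-D3(BJ)/6-31G(d)//B3LYP-D3(BJ)/def2-SVP the barrier, counted from the separated molecules, moves by 0.9 kcal/mol: the two values count as about the same; both barriers are in electronic energy in the gas phase.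

The next single point brings a barrier of 15.3 kcal/mol in electronic energy above the separated molecules at M06-2X/6-31G(d)//B3LYP-D3(BJ)/def2-SVP in the gas phase. Across the step it shows a -42.0 kcal/mol reaction energy in electronic energy between the separate, relaxed molecules of the two sides at M06-2X/6-31G(d)//B3LYP-D3(BJ)/def2-SVP in the gas phase. From B3LYP-D3(BJ)/def2-SVP to M06-2X/6-31G(d)//B3LYP-D3(BJ)/def2-SVP the barrier, counted from the separated molecules, moves by 0.1 kcal/mol: the two values count as about the same; both barriers are in electronic energy in the gas phase.

One single point remains, and it carries a barrier of 20.2 kcal/mol in electronic energy above the separated molecules at M06-2X/def2-TZVP//B3LYP-D3(BJ)/def2-SVP in the gas phase. Across the step it shows a -35.1 kcal/mol reaction energy in electronic energy between the separate, relaxed molecules of the two sides at M06-2X/def2-TZVP//B3LYP-D3(BJ)/def2-SVP in the gas phase. From B3LYP-D3(BJ)/def2-SVP to M06-2X/def2-TZVP//B3LYP-D3(BJ)/def2-SVP the barrier, counted from the separated molecules, rises by 4.8 kcal/mol; both barriers are in electronic energy in the gas phase.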